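Groups on and next to the reacting atoms, straight off the drawing: `CC(C)(c1c(F)c(F)c(F)c(F)c1F)[CH:4]=[O+:8][BH3-:6]>>CC(C)(c1c(F)c(F)c(F)c(F)c1F)[CH2:4][O:8][BH2:6]`. As drawn, from left to right, this step is a hydride shift from boron to carbon in the Lewis adduct of a borane and a carbonyl compound.

Left side of the arrow. C4 is the carbonyl carbon of the adduct: it carries one hydrogen of its own and a double bond to O8, and its third neighbour is a quaternary carbon. That quaternary carbon bears two methyl groups and a pentafluorophenyl group, so the carbon next to C4 has no hydrogen on it. The aryl ring is a six-membered carbon ring with fluorine on all five positions open to a substituent. O8 has two neighbours, C4 and B6, and is drawn with a formal plus charge. B6 has four neighbours, O8 and three hydrogens, and is drawn with a formal minus charge. One of those hydrogens is named H6; the other two stay on boron.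

Now the changes, all within one molecule. The atoms in play form a chain: C4, O8, B6, H6. The B6-H6 bond breaks and the H6-C4 bond forms in the same step, so H6 ends up on an atom two bonds away from the boron that held it. C4-O8 drops to a single bond. B6-O8 is drawn as a single line on both sides of the arrow.

New in the product: C4 is a methylene carbon bearing the former H6 beside its original hydrogen, B6 has three neighbours, O8 and two hydrogens, and the formal charges are gone. The quaternary carbon, its methyl groups and the pentafluorophenyl group are drawn alike on both sides.

Counted from the reactant at its lowest located minimum; in this class one molecule passes through the saddle point; all at B3LYP-D3(BJ)/def2-SVP in the gas phase, the geometries and harmonic frequencies too. Zero-point energy is what a molecule's vibrations keep at absolute zero; a barrier takes in its change from starting point to saddle point. The barrier goes from 16.2 kcal/mol in electronic energy to 15.3 kcal/mol with zero-point energy: by -0.9 kcal/mol. 177 reactions of the class are counted: their median correction is -0.9 kcal/mol, and four of five run from -1.2 kcal/mol to -0.7 kcal/mol. Among these reactions a correction of -0.9 kcal/mol brought the electronic barrier to the one with zero-point energy, within a margin of 0.3 kcal/mol, in at least four cases in five. 16.2 kcal/mol less 0.9 kcal/mol leaves 15.3 kcal/mol; computed: 15.3 kcal/mol; the gap, 0.0 kcal/mol, lies inside the margin.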